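Two bonds have to be made and one broken in `C[NH:2][CH3:1].N/[N:4]=[CH:6]\O>>C[NH:2][CH:6](O)[N:4](N)[CH3:1]`: N2-C6 forms, C1-N4 forms, C1-N2 breaks, and C6-N4 drops to a single bond. Its class: steps of two public data sets, computed anew, in which bonds between the same elements form, break and change their order in the same pattern.

What are the two molecules? `C[NH:2][CH3:1]` is dimethylamine. Its nitrogen, N2, bears one hydrogen and two methyl groups, and C1 is the carbon of one of these methyl groups. `N/[N:4]=[CH:6]\O` is an open chain of two nitrogens and a carbon. N4 stands in the middle of that chain, with an amino group on one side and a double bond to C6 on the other. C6 bears one hydrogen and a hydroxyl group. All of these atoms are drawn without formal charge.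

What happens to each labelled bond? N2-C6 forms: the amine nitrogen attaches to the carbon of the double bond. C1-N2 breaks, so C1 is lost from N2. C1-N4 forms, and C1 is bonded to the middle nitrogen of the chain. C6-N4 drops to a single bond. All four changes belong to the same step.

Which atoms make up the ring? At the saddle point the reacting atoms C1, N2, C6 and N4 form a ring of four atoms. The four bonds run around it: C1-N2, N2-C6, C6-N4 and C1-N4.

What stays outside these changes? The second methyl group and the hydrogen on N2, the amino group on N4, and the hydroxyl group and the hydrogen on C6 keep their bonds as drawn.

What is new in the product? Two molecules give one, `C[NH:2][CH:6](O)[N:4](N)[CH3:1]`, an open chain with N2-C6 and C1-N4 as its new bonds. C6 now bears two nitrogens, a hydroxyl group and a hydrogen; N4 bears a methyl group, an amino group and C6.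

Electronic energies in the gas phase, barriers from the separated molecules; both levels on geometries from B3LYP-D3(BJ)/def2-SVP. From M06-2X/def2-TZVP to ωB97M-V/def2-TZVP this step's barrier goes from 73.8 kcal/mol to 73.1 kcal/mol: by -0.7 kcal/mol. Of its class 106 steps are computed alike: for them that move has a median of -0.8 kcal/mol, and eight of ten lie between -1.7 kcal/mol and 0.0 kcal/mol: this step lies inside that span. A next step of this class computed alike: its barrier at M06-2X/def2-TZVP plus the class's median, give or take 0.9 kcal/mol, is what to expect at ωB97M-V/def2-TZVP: it held in eight of ten or more of these steps. For this step the sum is 73.0 kcal/mol and the barrier at ωB97M-V/def2-TZVP 73.1 kcal/mol: 0.1 kcal/mol apart, within the allowance; with nothing added the two barriers lie 0.7 kcal/mol apart; this step is one of the 106 steps counted.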